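The first thing the forecaster looked at was the reaction as drawn: `CC[C@@:5]1(c2cccc(C#N)c2)[CH2:7][C:8](=O)[O:6]1>>CC[C:5](c1cccc(C#N)c1)=[CH2:7].O=[C:8]=[O:6]`. As drawn, from left to right, this step is a loss of carbon dioxide from a beta-lactone ([2+2] cycloreversion to an alkene). The reactant `CC[C@@:5]1(c2cccc(C#N)c2)[CH2:7][C:8](=O)[O:6]1` holds a four-membered ring with one oxygen in it. Read around that ring, the atoms run C5, C7, C8, O6. C5 is quaternary and carries an ethyl group and an aryl ring with a cyano group in the meta position. C7 is a methylene, and C8 is the carbonyl carbon. The bonds that break are C5-O6 and C7-C8. The fragments are the alkene `C=C(CC)c1cccc(C#N)c1` and carbon dioxide `O=C=O`.

The forecaster reasoned that positive charge should develop at C5 as its bond to oxygen gives way. It reasoned that the aryl ring should still delocalize that charge despite the pull of the meta cyano group. The ethyl group was thought to add further support. The forecaster expected C5-O6 to have stretched the greater distance at the transition state. C7-C8 should lag, and its lengthening should go with the first flattening of the methylene at C7. The forecaster argued that opening the ring and forming carbon dioxide should lower the cost of the step. Breaking two sigma bonds should still demand energy, and the cyano group should add slightly to the cost by working against cationic character at C5. C5-O6 should be largely broken at the saddle point, and C7-C8 should only be starting to stretch. So the forecaster judged the transition state central, roughly midway in overall progress.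

The calculation locates a saddle point with a single imaginary frequency of 726i cm-1. Take the carbon-oxygen bond of the ring. The path begins with C5-O6 measuring 1.48 Å at the reactant end of the path. The saddle point has C5-O6 measuring 2.21 Å at the transition state. The forecast of 2.20 Å for C5-O6 was 0.01 Å too short, which counts as a hit. The carbon-carbon bond of the ring comes next, with C7-C8 measuring 1.52 Å at the reactant end of the path. In the optimised structure of the saddle point there is C7-C8 measuring 1.74 Å at the transition state. The forecast of 1.90 Å for C7-C8 was 0.16 Å too long.

How much bonding remains across these two bonds at the saddle point? The bond orders are of Wiberg's kind, in the IAO basis and the charges are IAO charges. The structure carries a C5-O6 bond order of 0.16 at the transition state and a C7-C8 bond order of 0.61. The other two bonds of the ring stand at a C7-C5 bond order of 1.22 and an O6-C8 bond order of 1.48. C5-O6 has made 82% of its change in bond order, and C7-C8 has made 35% of its change in bond order. The two breaking bonds have made 58% of their change in bond order on average. Now the position of the saddle point on the path. The blind forecast that the transition state would be central holds: this is a central transition state. Along the path C7-C8 lags behind C5-O6, and the step has a synchronicity of 0.61 at the transition state. Of the stretching of the two breaking bonds in the imaginary mode, C7-C8 makes up 69%. The path has a single stage.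

The charges can be read atom by atom. The ring oxygen begins with a charge of -0.38 e on O6 at the reactant end of the path and reaches a charge of -0.54 e on O6 at the transition state. Its carbonyl neighbour begins with a charge of 0.53 e on C8 at the reactant end of the path and reaches a charge of 0.57 e on C8 at the transition state.

What remains is the energy of the step. The level is B3LYP-D3(BJ)/def2-SVP in the gas phase and the energies are given in electronic energy, unless something else is named; a barrier is counted from the reactant at its lowest located minimum. Across the whole reaction the calculation has a -7.8 kcal/mol reaction energy in electronic energy between the separate, relaxed molecules of the two sides at B3LYP-D3(BJ)/def2-SVP in the gas phase. The climb to the saddle point comes out as a barrier of 33.9 kcal/mol in electronic energy above the reactant at its lowest located minimum at B3LYP-D3(BJ)/def2-SVP in the gas phase. The blind forecast of 36.0 kcal/mol for the barrier in electronic energy above the reactant at its lowest located minimum at B3LYP-D3(BJ)/def2-SVP in the gas phase was 2.1 kcal/mol too high.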